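A: The forecaster could see the two drawn structures, the bonds that change, the level and the medium. It saw no number of the calculation. The reactant is `C[C@@:9](O)(N[CH:2]=[O:8])[CH:3]=O` and the product is `C[C@@:9]1(O)N[C@@H:2]1[O:8][CH:3]=O`.

B: Read the change off the drawings for me.

A: In the reactant C9 carries a methyl group, a hydroxyl group, the formyl carbon C3 and the nitrogen of a formamide group, whose carbonyl is C2 and O8. In the product C9-C3 is broken. C9-C2 is a new bond, so C9, the nitrogen and C2 make a ring of three atoms. C3-O8 is a new bond as well, and C2-O8 drops to a single bond. The reacting atoms C9, C2, O8 and C3 make a ring of four atoms at the transition state.

B: What did the forecaster make of the barrier?

A: The forecaster pictured the formyl carbon bridging C9 and O8 while C9 bends toward C2. It reasoned that the nitrogen and the hydroxyl group could feed electron density to C9, and that O8 should be a reasonable nucleophile toward C3. The forecaster argued that a three-membered ring must be made, that the amide must give up its delocalisation and that three bonds must reorganise in one geometry. The height it guessed was the one it thought typical of skeletal rearrangements of neutral closed-shell molecules.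

B: And the geometry?

A: The forecaster expected C9-C3 to be stretched beyond a single bond but not yet gone. It expected C3-O8 to be the shorter of the two, since it pictured the formyl carbon leaning toward the oxygen. The forecaster judged making and breaking to be about equally advanced, so the transition state should be central.

B: Now the saddle point as calculated.

A: The geometry shows 1.82 Å for C9-C2 and 1.91 Å for C3-O8 and 2.28 Å for C9-C3 at the transition state. For what comes next, the bond orders are of Wiberg's kind, in the IAO basis and the charges are IAO charges, at B3LYP-D3(BJ)/def2-SVP on the data set's geometries. On how far each bond has come: C9-C3 has made 77% of its change in bond order at the transition state, C9-C2 has made 45% of its change in bond order, and C3-O8 has made 31% of its change in bond order. So breaking is further along than making, whereas the forecaster had judged them about equally advanced.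

B: And the average?

A: Here on average the three forming and breaking bonds stand at 51% of their change in bond order, and the calculation gives a synchronicity of 0.75 at the transition state.

B: Which convention do the energies use?

A: In what follows, energies are given in electronic energy at B3LYP-D3/TZVP in the gas phase, unless something else is named, and a barrier is counted from the reactant as the data set optimised it on its own. The energies are the RGD1 data set's own, at B3LYP-D3/TZVP; the set assigned the saddle point to this reaction with a trained classifier and reports no path followed from it at a DFT level; bond orders and charges are ours, at B3LYP-D3(BJ)/def2-SVP on the data set's geometries. The calculation gives a barrier of 86.9 kcal/mol in electronic energy at B3LYP-D3/TZVP in the gas phase (above the reactant as the data set optimised it on its own).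

B: And the product side?

A: The calculation gives a reaction energy of 27.5 kcal/mol in electronic energy at B3LYP-D3/TZVP in the gas phase (between the molecules of the two sides, each as the data set optimised it on its own). For the way back it gives a reverse barrier of 59.4 kcal/mol in electronic energy at B3LYP-D3/TZVP in the gas phase (above the product as the data set optimised it on its own).

B: Then the verdicts, item by item. The barrier?

A: On the height: the blind forecast of 62.0 kcal/mol for the barrier in electronic energy at B3LYP-D3/TZVP in the gas phase (above the reactant as the data set optimised it on its own) came out 24.9 kcal/mol too low.

B: The two lengths?

A: On the forming bond to oxygen: the blind forecast of 1.95 Å for C3-O8 at the transition state came out 0.04 Å too long, which counts as a hit. On the breaking bond: the forecast of 2.15 Å for C9-C3 came out 0.13 Å too short, which counts as a hit.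

B: And the position of the transition state?

A: On that point: the blind forecast that the transition state would be central holds: this is a central transition state.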